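`C[C:8](=[O:9])/[CH:5]=[CH:7]\[O:3][C:4](=O)c1ccc([N+](=O)[O-])cc1>>C/[C:8]([O:9][C:4](=O)c1ccc([N+](=O)[O-])cc1)=[CH:5]/[CH:7]=[O:3]`

`CC(=O)c1ccc([C:4](=O)[O:3]/[CH:7]=[CH:5]\[C:8](C)=[O:9])cc1>>CC(=O)c1ccc([C:4](=O)[O:9]/[C:8](C)=[CH:5]\[CH:7]=[O:3])cc1`

The two reactions shown share their class: either one, taken from left to right as drawn, is a 1,5-shift of an acyl group between the two oxygens of an enol ester of a 1,3-dicarbonyl compound.

The single change between the two: the 4-nitrophenyl member has a nitro group on its benzene ring, and the 4-acetylphenyl member has an acetyl group at that ring position. In both members, and on both sides of each reaction, a ring carbon is bonded directly to C4. C4 is an atom whose bonds change, so the substituted ring as a whole sits on such an atom. The nitro or acetyl group itself is further off, para to the ring carbon bonded to C4, and none of its atoms is labelled.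

Left-hand side, for both members: a methyl ketone, with C8 double-bonded to O9 and also bonded to C5. C5 is double-bonded to C7, C7 carries O3, and O3 carries the acyl carbon C4. Right-hand side, for both members: the acyl carbon C4 is on O9, which makes O9 the ester oxygen on the methyl-bearing carbon C8, and C7 with O3 is now an aldehyde.

Between the two sides, O9-C4 forms and O3-C4 breaks. C8-C5 rises to a double bond, and C7-O3 rises to a double bond. O9-C8 drops to a single bond, and C5-C7 drops to a single bond.

Both reaction energies are defined alike: the difference between the reactant and the product, each at its lowest located minimum, with the left-hand side subtracted; the four numbers rest on the structures optimised at B3LYP-D3(BJ)/def2-SVP; gas phase and electronic energy are common to the four reaction energies; lower means further towards the negative; at 1.0 kcal/mol or less apart, two reaction energies are too close to call.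

At B3LYP-D3(BJ)/def2-SVP the 4-nitrophenyl member shows a reaction energy of 3.7 kcal/mol, the 4-acetylphenyl member one of 3.5 kcal/mol, 0.2 kcal/mol from each other: no lower member is named.

The reaction energies at ωB97M-V/def2-TZVP are 3.6 kcal/mol (the 4-nitrophenyl member) and 5.4 kcal/mol (the 4-acetylphenyl member); the two differ by 1.8 kcal/mol, with the 4-nitrophenyl member the lower.

Subtracting the 4-nitrophenyl member's reaction energy from the 4-acetylphenyl member's gives the energy of a formal exchange: the 4-acetylphenyl member's reaction forwards, the 4-nitrophenyl member's backwards.

Between B3LYP-D3(BJ)/def2-SVP and ωB97M-V/def2-TZVP the shifts in reaction energy are -0.1 kcal/mol for the 4-nitrophenyl member, +1.9 kcal/mol for the 4-acetylphenyl member; the difference reads -0.2 kcal/mol at B3LYP-D3(BJ)/def2-SVP and +1.8 kcal/mol at ωB97M-V/def2-TZVP and so changes by 2.0 kcal/mol.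

For 310 counted pairs from 234 reactions of the class, a pair's difference changes by a median of 0.3 kcal/mol, against 0.3 kcal/mol for a reaction energy alone, both as sizes; in eight pairs out of ten the change is 0.8 kcal/mol or less; 83 pairs can be ranked at B3LYP-D3(BJ)/def2-SVP, and at ωB97M-V/def2-TZVP the ranking is unchanged in 56, reversed in none and lost, as too close, in 27; the pairs counted for the class include this pair.

Given a further pair from this class, carry the difference at B3LYP-D3(BJ)/def2-SVP over unchanged; eight times out of ten the difference at ωB97M-V/def2-TZVP lies within 0.8 kcal/mol of that; in 56 of the 83 ranked pairs the lower member stays the same; in this class one reaction energy alone shifts no more than a difference changes: 0.3 kcal/mol against 0.3 kcal/mol in the median; the counts compare one setting with the other and give no verdict on either level.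

Carried over unchanged, this pair's difference would be off by 2.0 kcal/mol, outside the 0.8 kcal/mol allowed; the call is too close at B3LYP-D3(BJ)/def2-SVP; at ωB97M-V/def2-TZVP the lower reaction energy belongs to the 4-nitrophenyl member.

How often such an estimate holds was counted on some computed cases of the class; for further cases it may hold less often.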